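Let us put the step on the board: `C[C@H]1O[C@H](n2c(=O)[nH:5][c:2](cc2CCC)=[O:8])[C@@H]([C@@H]1O)O.C[OH:4]>>C[C@H]1O[C@@H]([C@@H]([C@@H]1O)O)n1c(c[c:2]([n:5]c1=O)[OH:8])CCC.C[OH:4]`. On the left, N5 carries H5 and sits in a six-membered ring between C2 and a second carbonyl carbon. C2 bears the carbonyl oxygen O8. A propyl group stands on the ring, and the other ring nitrogen carries a five-membered ring of four carbons and one oxygen, with two hydroxyl groups and a methyl group on it. The methanol carries H4 on O4. On the right, the former H4 sits on O8, the former H5 sits on O4, and N5 bears no hydrogen. The step is a proton shift from a nitrogen to the oxygen of the carbonyl group beside it, with methanol carrying the proton.

Before any numbers, let us give the forecast its say. The forecaster was given the structures, the bonds that change, the method and the questions, and no number. The forecaster reasoned that methanol would bridge N5 and O8 in a cyclic arrangement. It expected one concerted double proton transfer with no ionic intermediate in the gas phase. The forecaster judged that the product would lie above the reactants because the ring would give up its amide-type character. It concluded that the barrier should exceed that gap. The forecaster thought the flanking carbonyl groups should make the nitrogen-hydrogen bond relatively acidic. It expected the basicity of methanol to help a little as well. Loss of zero-point energy in the two stretching modes should lower the barrier. The forecaster assumed that the cyclic structure would cost only a little free energy. It concluded with one figure for the barrier.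

Both hydrogens should be in flight at the transition state. The forecaster reasoned that the transfer between the two oxygens should be advanced, with H4-O4 clearly stretched. It expected N5-H5 to be stretched too, since nitrogen would give up its proton to a good oxygen acceptor at a late transition state.

Now let us turn to the calculation. The origin of both energies and geometries is OrbMol v2, which is a neural network potential. The potential approximates ωB97M-V/def2-TZVPD. Every electronic energy carries a correction from a small network trained on similar steps at the potential's target DFT level. For everything on the board from here on, gas-phase free energy (low modes treated after Grimme, 1 atm and 298 K) is meant, measured from the complex of the two partners. Comparing the two sides of the step, we note an energy change of 6.5 kcal/mol, between the two end minima, the products staying together as one complex. How high is the step? The computation shows a 13.7 kcal/mol barrier. The blind guess of 18.5 kcal/mol for the barrier was 4.8 kcal/mol too high. A single arrangement and conformer of the partners was followed, and a lower one is not ruled out.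

We come to the geometry. The Wiberg bond orders stem from GFN2-xTB. Let us take the bonds that form, O8-H4 and H5-O4. For the oxygen of the carbonyl group we write O8-H4 at 1.26 Å in the transition state and O8-H4 at 0.99 Å in the path's last minimum. For the methanol oxygen we write H5-O4 at 1.16 Å at the transition state and H5-O4 at 0.98 Å at the path's end. H5-O4 at the saddle, 1.16 Å, is shorter than O8-H4, 1.26 Å. Their bond orders come to an O8-H4 bond order of 0.36 at the saddle and an H5-O4 bond order of 0.52. Around C2 we note a C2-N5 bond order of 1.29 and a C2-O8 bond order of 1.39.

Now the bonds that break, N5-H5 and H4-O4. Their bond orders come to an N5-H5 bond order of 0.34 and an H4-O4 bond order of 0.47. At the ring nitrogen the board has an N5-H5 length of 1.02 Å at the reactant end of the path and N5-H5 at 1.34 Å in the transition structure. The guess of 1.30 Å for N5-H5 came out 0.04 Å too short. On the methanol we have an H4-O4 length of 0.97 Å in the path's first minimum and H4-O4 at 1.18 Å in the transition structure. The guess of 1.20 Å for H4-O4 lay 0.02 Å too long. The correction enters the electronic energy only, and the thermal terms are the potential's own.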